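`c1cn2c(cc1)[c:1]([c:6](-[c:9]1[c:5]([CH3:10])cc(OCCCN3CCCCC3)c[cH:8]1)[cH:7]2)[CH3:3]`

Which groups sit next to the moving bond C9-C6 in this molecule? `c1cn2c(cc1)[c:1]([c:6](-[c:9]1[c:5]([CH3:10])cc(OCCCN3CCCCC3)c[cH:8]1)[cH:7]2)[CH3:3]` Next to the axis, C1 bears a methyl group, C7 bears a hydrogen, C5 bears a methyl group and C8 bears a hydrogen. C6 lies in the five-membered ring of the indolizine, between C1 and C7, and C9 belongs to the six-membered aryl ring, between C5 and C8. What happens here is a turn around the bond linking two aromatic rings, through the plane. In the flat form C5 lines up with C7, and C8 with C1. OrbMol v2 (a neural network potential) gave both geometries and energies. The ether chain ending in a piperidine ring hangs from the aryl ring, opposite C9.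

The forecaster began from this flat form, where it saw each methyl pressing against a hydrogen, and judged it the gentler of the flat forms, since the alternative jammed methyl against methyl. It reasoned that the five-membered ring splayed its outer bonds wider than a six-membered ring, which carried C1 and C7 away from the aryl ring and eased both contacts, and it therefore looked for a lower barrier than in a comparable doubly methylated biphenyl. Against this it weighed the hydrogen on the neighbouring six-membered ring, which buttressed the methyl on C1 and made it yield less readily. It took the contacts to be relieved by bending of bond angles and stretching of the central bond, with part of the cost repaid by the electron-rich indolizine conjugating well when flat. For the minimum it pictured a strong twist that stopped short of a right angle, held back by that same conjugation. It set the distant ether chain and its piperidine aside as playing no part.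

How does the geometry travel from the outset to the finish? The twist of one ring against the other moves from about 60° through 0° at the top to about 55°. The torsion angle C5-C9-C6-C1 is 180° at the top. C9-C6 runs from 1.48 Å through 1.49 Å at the top to 1.48 Å. At the outset the angle C5-C9-C6 is 122°, at the top 125°, at the finish 122°. Which contacts mark the top of the path? Where C5 passes C7, the nearest approach is H10···H7 at 2.05 Å. On the edge where C8 faces C1, the closest contact at the top is H8···H3 at 2.04 Å. The potential mimics ωB97M-V with def2-TZVPD. What does the passage cost in energy? Gas-phase electronic energy is meant, counted from the first minimum. The computation gives a barrier of 6.4 kcal/mol. The path was followed from one starting conformer. The end minus the start comes to 0.6 kcal/mol, and the two count as level. How did the forecast stand against the calculation? On the barrier the forecaster offered 7.0 kcal/mol, which is 0.6 kcal/mol too high. On the twist at the start the forecaster said 62°, which is about 2° too wide. One limit belongs in any full answer. Only this passage was computed, not the one that brings C5 past C1.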